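Question: in this step, which bonds change between which atoms, how high is the barrier in two kinds of calculation on one set of geometries, and what is to be allowed for on a next step of the same class?

In `CC[C:2](C)=[N+:5]=[N-:3].COC(=O)[CH:8]=[CH2:9]>>CC[C@@:2]1(C)[N:5]=[N:3][CH2:9][C@@H:8]1C(=O)OC`, C2 carries a methyl group and an ethyl group, C8 carries the methyl ester group and one hydrogen, and C9 is a methylene end. As drawn, from left to right, this step is a 1,3-dipolar cycloaddition of a diazo compound to an alkene.

In `CC[C:2](C)=[N+:5]=[N-:3]`, C2 is double-bonded to N5 and N5 is double-bonded to N3. N5 bears the formal positive charge, and N3, at the end of the chain, bears the formal negative charge. C2 has no hydrogen. In `COC(=O)[CH:8]=[CH2:9]`, C8 and C9 are joined by the double bond, and the carbonyl carbon of the ester group is attached directly to C8.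

Two bonds form in this step: C2-C8 forms between the diazo carbon and the alkene carbon that bears the ester group, and N3-C9 forms between the end nitrogen and the methylene end. C2-N5 drops to a single bond, and C8-C9 drops to a single bond. At the transition state the reacting atoms C2, N5, N3, C9 and C8 form a ring of five atoms, and the ester carbonyl group is s-cis to the reacting C8-C9 double bond.

The product `CC[C@@:2]1(C)[N:5]=[N:3][CH2:9][C@@H:8]1C(=O)OC` has a new five-membered ring with a nitrogen-nitrogen double bond in it, and it carries no formal charges. C2 keeps its methyl and ethyl groups as a ring carbon, C8 keeps its ester group and one hydrogen, and both are drawn as stereocentres, while C9 is a ring methylene bonded to N3.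

Barriers from the separated molecules, in electronic energy, in the gas phase, on geometries optimised at B3LYP-D3(BJ)/def2-SVP.

-9.5 kcal/mol: by so much this step's barrier moves from B3LYP/def2-SVP, 11.8 kcal/mol, to B3LYP-D3(BJ)/def2-SVP, 2.3 kcal/mol.

For that change the class's median is -8.4 kcal/mol over 633 steps computed alike; eight of ten lie between -10.2 kcal/mol and -6.8 kcal/mol; this step lies inside that span.

Add the class's median to a barrier at B3LYP/def2-SVP: in eight of ten or more of these steps the sum lay within 1.8 kcal/mol of the barrier at B3LYP-D3(BJ)/def2-SVP; on a next step of the class allow for as much.

On this step itself 11.8 kcal/mol with the median added gives 3.4 kcal/mol, 1.1 kcal/mol from the 2.3 kcal/mol at B3LYP-D3(BJ)/def2-SVP: within that allowance.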